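`c1(OC[CH:3]=[CH2:8])c(OC)ccc([c:1]1)NS(=O)(=O)c1c(oc2c(c1)cc(Cl)cc2)=O`

Two bonds concern you in this step, C8-C1 and C8-C3: `c1(OC[CH:3]=[CH2:8])c(OC)ccc([c:1]1)NS(=O)(=O)c1c(oc2c(c1)cc(Cl)cc2)=O>>c1(cc2cc(c(=O)oc2cc1)S(=O)(=O)Nc1ccc(OC)c2OC[CH:3][CH2:8][c:1]12)Cl`. C8-C1 is the new bond, and it forms between the bare aryl carbon C1 and the terminal methylene carbon C8. C8-C3 turns into a single bond. Nothing is broken outright. And the neighbours? On one side of C1 sits the ring carbon that carries the ether oxygen of the allyl group; on the other side sits the ring carbon that carries the sulfonamide nitrogen. A methylene group links that oxygen to C3, and C3 carries the terminal carbon C8. In the product, you find the unpaired electron on C3, drawn there as a carbon with one hydrogen, inside the new ring. Read left to right, the step is a six-membered ring closure by an aryl radical on an allyl group.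

Now ask yourself two things. How far apart are C8 and C1 in the transition structure? And what does C8-C3 look like there? The optimised transition state has C8-C1 at 2.33 Å at the saddle, beside C8-C3 of length 1.34 Å in the transition structure. Now compare the other two pictures. The reactant has a C8-C3 distance of 1.32 Å at the path's reactant end. The product has C8-C3 measuring 1.49 Å at the path's end, with C8-C1 of length 1.51 Å at the end of the path.

What does this step cost, and where does it finish? For the energies, barriers count from the path's first minimum, in gas-phase free energy (298 K, 1 atm, low modes treated after Grimme). OrbMol v2 (a neural network potential) supplied energies and coordinates. You are looking at a 5.9 kcal/mol barrier. The calculation adds a reaction energy of -35.8 kcal/mol between the two end minima. The path began from one starting conformer. The potential approximates ωB97M-V in def2-TZVPD.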